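Let us begin with the bonds. In `CC(C)(C)OC(=O)[CH:3]=[N+:8]=[N-:1].Br[C:7]#[CH:4]>>CC(C)(C)OC(=O)[C@H:3]1[N:8]=[N:1][CH:4]=[C:7]1Br` two new bonds are needed: C3-C7 forms and N1-C4 forms. Look at the partners. The molecule `CC(C)(C)OC(=O)[CH:3]=[N+:8]=[N-:1]` carries a chain C3, N8, N1, and `Br[C:7]#[CH:4]` offers the two carbons C7 and C4, with the bromine on C7. Join the ends and you get the ring of `CC(C)(C)OC(=O)[C@H:3]1[N:8]=[N:1][CH:4]=[C:7]1Br`, and the reacting atoms form a ring of five atoms at the saddle point. As drawn, C7-C4 drops to a double bond and C3-N8 drops to a single bond.

Now, how high is the barrier? And which number do you mean when you say that? You need a convention before any number: energies are given in electronic energy at ωB97M-V/def2-TZVP//B3LYP-D3(BJ)/def2-SVP in the gas phase, unless something else is named, and a barrier is counted from the separated molecules. For this cycloaddition the calculation finds a barrier in electronic energy above the separated molecules at ωB97M-V/def2-TZVP//B3LYP-D3(BJ)/def2-SVP in the gas phase that comes to 18.9 kcal/mol.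

What happens as you change the kind of energy? Take the vibrations in: going from electronic energy to electronic energy with zero-point energy at B3LYP-D3(BJ)/def2-SVP in the gas phase moves the barrier, counted from the separated molecules, by 0.7 kcal/mol, which counts as about the same. Next, going from electronic energy to enthalpy at B3LYP-D3(BJ)/def2-SVP in the gas phase moves the barrier, counted from the separated molecules, by 0.2 kcal/mol, which counts as about the same. Then comes the free energy. The free energy of activation is the free energy of the saddle point minus that of the starting molecules, and it is the quantity that enters the rate constant. For our saddle point, going from electronic energy to free energy (harmonic, 1 atm) at B3LYP-D3(BJ)/def2-SVP in the gas phase raises the barrier, counted from the separated molecules, by 11.8 kcal/mol. With the other treatment of the soft vibrations, going from electronic energy to free energy (low modes after Grimme, 1 atm) at B3LYP-D3(BJ)/def2-SVP in the gas phase raises the barrier, counted from the separated molecules, by 12.6 kcal/mol.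

Does the method matter on the same geometries? See for yourself: with the saddle point and the minima on both sides kept as optimised at B3LYP-D3(BJ)/def2-SVP, the barrier in electronic energy above the separated molecules in the gas phase comes to 14.2 kcal/mol at B3LYP-D3(BJ)/def2-SVP, 12.6 kcal/mol at B3LYP-D3(BJ)/6-31G(d), 17.1 kcal/mol at B3LYP-D3(BJ)/def2-TZVP, 16.5 kcal/mol at PBE0-D3(BJ)/def2-TZVP and 18.9 kcal/mol at ωB97M-V/def2-TZVP. Against the geometry's own method, set against B3LYP-D3(BJ)/def2-SVP, B3LYP-D3(BJ)/6-31G(d)//B3LYP-D3(BJ)/def2-SVP lowers the barrier, counted from the separated molecules, by 1.6 kcal/mol, both in electronic energy in the gas phase. With the other basis, set against B3LYP-D3(BJ)/def2-SVP, B3LYP-D3(BJ)/def2-TZVP//B3LYP-D3(BJ)/def2-SVP raises the barrier, counted from the separated molecules, by 2.9 kcal/mol, both in electronic energy in the gas phase. Changing the functional as well, set against B3LYP-D3(BJ)/def2-SVP, PBE0-D3(BJ)/def2-TZVP//B3LYP-D3(BJ)/def2-SVP raises the barrier, counted from the separated molecules, by 2.4 kcal/mol, both in electronic energy in the gas phase.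

Which figure do you quote, then, for a molar standard state? The computed result is a barrier in free energy (low modes after Grimme, 1 M) above the separated molecules at ωB97M-V/def2-TZVP//B3LYP-D3(BJ)/def2-SVP in the gas phase that comes to 29.6 kcal/mol.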